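Student: If I keep the same saddle point and change the level of theory, what happens to the barrier for losing sulfur dioxide from this sultine?

Tutor: Begin with the bonds. In `N#Cc1ccc([C@@H:2]2[CH:3]=[CH:7][CH2:8][S@:6](=O)[O:1]2)cc1>>N#Cc1ccc(/[CH:2]=[CH:3]\[CH:7]=[CH2:8])cc1.O=[S:6]=[O:1]`, two bonds have to break, C8-S6 and C2-O1, and nothing new forms between atoms that were unbonded. The rest of the change lies in bond orders. C8-C7 rises to a double bond, C3-C2 rises to a double bond, and O1-S6 rises to a double bond, while C7-C3 drops to a single bond. Read the ring as drawn: O1, C2, C3, C7, C8 and S6 make six atoms, and the aryl ring with its cyano group stands on C2. Once both breaking bonds are gone, the ring has opened and the two products are separate molecules.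

As drawn, from left to right, this step is a retro-hetero-Diels-Alder loss of sulfur dioxide from a sultine to a diene.

The saddle point and the minima on both sides were optimised at B3LYP-D3(BJ)/def2-SVP in gas phase, and every other level here is a single point on those structures. Two questions are open. What does each of the other levels do to the barrier, and how high is the barrier at each one?

Before any energy, the convention: what follows is electronic energy at B3LYP-D3(BJ)/def2-SVP in the gas phase wherever nothing else is named, with each barrier counted from the reactant at its lowest located minimum. This step's numbers are for its exo transition state.

Take the shifts one level at a time, and start with the first single-point level: in electronic energy in the gas phase, the change from B3LYP-D3(BJ)/def2-SVP to M06-2X/6-31G(d)//B3LYP-D3(BJ)/def2-SVP raises the barrier, counted from the reactant at its lowest located minimum, by 9.4 kcal/mol. Now keep that functional and change the basis set: in electronic energy in the gas phase, the change from B3LYP-D3(BJ)/def2-SVP to M06-2X/def2-TZVP//B3LYP-D3(BJ)/def2-SVP raises the barrier, counted from the reactant at its lowest located minimum, by 6.3 kcal/mol. Then keep that basis set and change the functional: in electronic energy in the gas phase, the change from B3LYP-D3(BJ)/def2-SVP to ωB97M-V/def2-TZVP//B3LYP-D3(BJ)/def2-SVP raises the barrier, counted from the reactant at its lowest located minimum, by 6.4 kcal/mol.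

Now take the barriers themselves, in the same order of levels. Keeping the structures of the saddle point and of the minima on both sides as B3LYP-D3(BJ)/def2-SVP gave them, the barrier in electronic energy above the reactant at its lowest located minimum in the gas phase is 21.3 kcal/mol at B3LYP-D3(BJ)/def2-SVP, 30.7 kcal/mol at M06-2X/6-31G(d), 27.6 kcal/mol at M06-2X/def2-TZVP and 27.7 kcal/mol at ωB97M-V/def2-TZVP.

One question remains, and it concerns the two ends of the step: what separates the sultine from the diene and sulfur dioxide as free molecules? The calculation finds a 12.9 kcal/mol reaction energy in electronic energy between the separate, relaxed molecules of the two sides at B3LYP-D3(BJ)/def2-SVP in the gas phase. Beside it stands a 17.3 kcal/mol reaction energy in electronic energy between the separate, relaxed molecules of the two sides at M06-2X/6-31G(d)//B3LYP-D3(BJ)/def2-SVP in the gas phase. The same two sides then show an 8.6 kcal/mol reaction energy in electronic energy between the separate, relaxed molecules of the two sides at M06-2X/def2-TZVP//B3LYP-D3(BJ)/def2-SVP in the gas phase, and a 7.5 kcal/mol reaction energy in electronic energy between the separate, relaxed molecules of the two sides at ωB97M-V/def2-TZVP//B3LYP-D3(BJ)/def2-SVP in the gas phase.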